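Six atoms form the ring in which the bonds change, and the reaction as drawn carries their labels: `c1coc(/[CH:1]=[CH:2]/[CH:3]=[CH2:8])c1.O=C(C(F)(F)F)[CH:7]=[CH2:9]>>O=C(C(F)(F)F)[C@@H:7]1[CH2:8][CH:3]=[CH:2][C@H:1](c2ccco2)[CH2:9]1`. C1, C2, C3 and C8 are the four-carbon chain on the furan ring of `[CH2:8]=[CH:3]/[CH:2]=[CH:1]/c1ccco1`. C7 and C9 are the carbon-carbon double bond of `[CH2:9]=[CH:7]C(=O)C(F)(F)F`, and C7 bears the trifluoroacetyl group. Reading across the arrow, C8-C7 and C1-C9 are the two new bonds. C3-C2 rises to a double bond, while C8-C3, C2-C1 and C7-C9 each drop to a single bond. The step drawn here, read from left to right, is a Diels-Alder reaction.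

The saddle point between these structures is endo, with the trifluoroacetyl group as the reference group, and s-cis at the carbonyl group on C7. One saddle point stands behind every figure that comes next; what changes from one figure to another is the level or the medium. How high does it lie above the two starting molecules? Does that figure hold when the same geometries meet other levels, or when a continuum solvent surrounds them? And where does the product lie?

The setting, unless another is named: electronic energy, ωB97M-V/def2-TZVP//B3LYP-D3(BJ)/def2-SVP, the gas phase, with a barrier measured from the separated molecules. In these terms the calculation arrives at a barrier that comes to 14.1 kcal/mol above the separated molecules, in electronic energy at ωB97M-V/def2-TZVP//B3LYP-D3(BJ)/def2-SVP in the gas phase.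

Now keep the geometries and change the level: the barrier in electronic energy above the separated molecules in the gas phase, always with the saddle point and the minima on both sides as optimised at B3LYP-D3(BJ)/def2-SVP, comes to 8.4 kcal/mol at B3LYP-D3(BJ)/def2-SVP, 9.9 kcal/mol at M06-2X/6-31G(d), 13.6 kcal/mol at ωB97X-D/6-311+G(d,p), 11.6 kcal/mol at ωB97X-D/def2-SVP and 14.1 kcal/mol at ωB97M-V/def2-TZVP. How large is each step away from the geometry's own level? One comparison is this: with B3LYP-D3(BJ)/def2-SVP as the reference, M06-2X/6-31G(d)//B3LYP-D3(BJ)/def2-SVP gives a barrier, counted from the separated molecules, that is 1.5 kcal/mol higher, in electronic energy in the gas phase. A second runs the same way: with B3LYP-D3(BJ)/def2-SVP as the reference, ωB97X-D/def2-SVP//B3LYP-D3(BJ)/def2-SVP gives a barrier, counted from the separated molecules, that is 3.2 kcal/mol higher, in electronic energy in the gas phase. The third stands beside them: with B3LYP-D3(BJ)/def2-SVP as the reference, ωB97X-D/6-311+G(d,p)//B3LYP-D3(BJ)/def2-SVP gives a barrier, counted from the separated molecules, that is 5.2 kcal/mol higher, in electronic energy in the gas phase.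

Does a continuum solvent shift the saddle point relative to the separated molecules? With one model and one solvent, the barrier, counted from the separated molecules, moves by 0.0 kcal/mol on the way from the gas phase into a conductor-like polarizable continuum model of acetonitrile, at B3LYP-D3(BJ)/def2-SVP, in electronic energy: the two values count as about the same. The same model with a second solvent comes next: the barrier, counted from the separated molecules, moves by 0.0 kcal/mol on the way from the gas phase into a conductor-like polarizable continuum model of toluene, at B3LYP-D3(BJ)/def2-SVP, in electronic energy: the two values count as about the same. In the third case, the barrier, counted from the separated molecules, moves by 0.2 kcal/mol on the way from the gas phase into the SMD (solvation model based on density) continuum model of acetonitrile, at B3LYP-D3(BJ)/def2-SVP, in electronic energy: the two values count as about the same. For the remaining pair, the barrier, counted from the separated molecules, moves by 0.4 kcal/mol on the way from the gas phase into the SMD (solvation model based on density) continuum model of toluene, at B3LYP-D3(BJ)/def2-SVP, in electronic energy: the two values count as about the same.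

What remains is the product at the end of the path. The step has a -28.3 kcal/mol reaction energy between the minima at the two ends of the path, in electronic energy at B3LYP-D3(BJ)/def2-SVP in the gas phase. The path shows a -34.8 kcal/mol reaction energy between the minima at the two ends of the path, in electronic energy at ωB97M-V/def2-TZVP//B3LYP-D3(BJ)/def2-SVP in the gas phase.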